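Student: How do I think through this step from the drawing alone?

Tutor: Ask one thing of it: what does the saddle point look like, and how high does it stand? Here is the drawing: `C[C:1](C)([CH3:5])[O:9][C:2](NCC(=O)N1CCn2c(nc(-c3ccc(F)cc3)c2Nc2ccc(F)cc2)C1)=[O:6]>>C[C:1](C)=[CH2:5].O=C(CN[C:2](=[O:9])[OH:6])N1CCn2c(nc(-c3ccc(F)cc3)c2Nc2ccc(F)cc2)C1`. In kind, the step is a loss of isobutene from a tert-butyl carbamate.

Read the left side atom by atom. C1 carries C5, two further methyl groups and O9. O9 joins C1 to C2, and C2 carries O6 as its carbonyl oxygen, along with a nitrogen whose short chain runs on to an amide. H5 is bonded to C5. On the right, C1 and C5 belong to isobutene, and the former H5 is bonded to O6.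

So O6-H5 forms, while C1-O9 and C5-H5 break. C1-C5 and O9-C2 each rise to a double bond, and C2-O6 turns into a single bond.

How long is C1-O9 at the transition state, and where does H5 stand between C5 and O6? In the reactant, the calculation shows C1-O9 at 1.46 Å at the path's start and C5-H5 measuring 1.09 Å at the reactant end. In the product, it has O6-H5 at 0.98 Å at the path's end. The saddle point shows lengths of 1.39 Å for O6-H5 and 2.24 Å for C1-O9 and 1.26 Å for C5-H5 in the transition state.

How much bonding remains in each of these? For this question, the bond orders are Wiberg's, from GFN2-xTB. The optimised saddle point carries a bond order of 0.29 for O6-H5 in the transition structure, a bond order of 0.17 for C1-O9 and a bond order of 0.53 for C5-H5.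

And what of C2-O6, O9-C2 and C1-C5? Those three come to a bond order of 1.31 for C2-O6, a bond order of 1.47 for O9-C2 and a bond order of 1.38 for C1-C5.

Now the height. The energies and structures were produced by the neural network potential OrbMol v2. The potential approximates ωB97M-V/def2-TZVPD. Every electronic energy carries a correction from a small network taught on similar steps at the potential's target DFT level. For the energies, gas-phase electronic energy is meant, measured from the minimum on the reactant side. The calculation gives this step a 41.8 kcal/mol barrier. The barrier rests on a single starting conformer.

Where do the products lie? The step closes with a 14.0 kcal/mol reaction energy from one end of the path to the other, the products lying together as one complex. Zero-point energy is left out of the electronic energies, and a hydrogen moves in this step.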